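What sits on the reacting atoms? You can read it off the reaction as drawn: `CC(C)(C)/[CH:1]=[CH:9]/C(=[OH+])[CH:6]=[CH2:5]>>CC(C)(C)[C@H:1]1[CH2:5][CH+:6]C(O)=[CH:9]1`. Start at the left end of the reactant. C1 carries one hydrogen and a tert-butyl group, and a double bond joins it to C9, which carries one hydrogen of its own. C9 is bonded to a carbon that has no label in the drawing, and that carbon holds the oxygen. The oxygen has a double bond to it, bears one hydrogen and carries the positive charge as drawn. On the far side of that carbon stands C6, again with one hydrogen, and a double bond joins C6 to C5. C5 is a methylene end: two hydrogens and no other group. So the two ends of this chain differ, with a tert-butyl group on one and hydrogens alone on the other.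

The step drawn here, read from left to right, is a Nazarov cyclisation.

Now, which bonds change? Look at the product and you will find one new bond: C5-C1 forms, joining the two ends of the chain. What does that make? The product holds a five-membered ring, all of carbon. You can walk round it from C1 to C5, on to C6, through the carbon with the oxygen, to C9 and back to C1. C5-C6 drops to a single bond, and C9-C1 drops to a single bond. No bond breaks as drawn. Where has the double bond gone? In the product it stands between C9 and the carbon with the oxygen. That oxygen is now a neutral hydroxy group, and the positive charge is drawn on C6, which keeps its one hydrogen. And the groups? The tert-butyl group stays on C1, at one end of the new bond, next to a hydrogen on the same carbon. At the other end of that bond, C5 is now a ring methylene and still bears its two hydrogens.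

How far a bond has come means the share that it has made of its change in Wiberg bond order between the path's two ends; energies are electronic, at B3LYP-D3(BJ)/def2-SVP, in the gas phase, counted from the minimum at the reactant end of the path. 20.3 kcal/mol is the barrier, +3.7 kcal/mol the reaction energy. At the saddle point C5-C1 measures 2.03 Å (bond order 0.47). The 34 steps of its class, computed alike, have a median of 45% for how far the forming bond has come at the saddle point, and eight of ten lie between 36% and 51%; here it is 46%: this step lies inside that span. Of these steps the half with a reaction energy of -2.8 kcal/mol or under has its saddle points at a median of 38%, the other half at 48%: in this class the bonds have come less far at the saddle points of the steps with the lower reaction energies; this step is of the half with the higher reaction energies. Beside two other classes computed alike, from the most downhill on, each with its median reaction energy and the median of how far the bonds have come at its saddle points: a 1,3-dipolar cycloaddition of an azomethine ylide to an alkyne, 123 steps: -67.2 kcal/mol, 21%; a 1,3-dipolar cycloaddition of an azide to an alkene, 434 steps: -21.0 kcal/mol, 35%; this step's class, 34 steps: -2.8 kcal/mol, 45%.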